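The 3-fluorophenyl member: `Fc1cccc([C@:6]23O[C@H:4]([CH:7]=[CH:9]2)[C:2](C(F)(F)F)=[C:8]3C(F)(F)F)c1>>Fc1cccc(-[c:6]2o[cH:4][cH:7][cH:9]2)c1.FC(F)(F)[C:2]#[C:8]C(F)(F)F`. The 2-chlorophenyl member: `FC(F)(F)[C:2]1=[C:8](C(F)(F)F)[C@:6]2(c3ccccc3Cl)O[C@H:4]1[CH:7]=[CH:9]2>>FC(F)(F)[C:2]#[C:8]C(F)(F)F.Clc1ccccc1-[c:6]1o[cH:4][cH:7][cH:9]1`. Each of the two reactions drawn here, read from left to right, is a retro-Diels-Alder loss of an alkyne from a 7-oxanorbornadiene to a furan.

The 3-fluorophenyl member and the 2-chlorophenyl member share one bicyclic skeleton. Its two bridgehead carbons, C6 and C4, are linked by three bridges: a single oxygen atom, a two-carbon bridge of C7 and C9 drawn with a double bond, and a two-carbon bridge of C2 and C8, also drawn with a double bond. C9 is bonded to C6 and C7 to C4; C8 is bonded to C6 and C2 to C4. C2 and C8 each carry a trifluoromethyl group, and C4 carries a hydrogen. In both reactions C6-C8 breaks and C4-C2 breaks. No bond forms between atoms that were unbonded in the reactant. C6-C9 rises to a double bond and C7-C4 rises to a double bond. C9-C7 drops to a single bond, and C2-C8 rises to a triple bond. The two carbon-oxygen bonds of the oxygen bridge stay in place. The one group that differs is the aryl group on C6, a bridgehead that loses a bond, so this group stands directly on a reacting atom. In the 3-fluorophenyl member the ring has fluorine at the meta position relative to the ring carbon bound to C6; in the 2-chlorophenyl member it has chlorine at the ortho position. Each reaction gives two molecules. One is the same alkyne in both, with a trifluoromethyl group on each of C2 and C8. The other is a furan, whose ring consists of the oxygen, C6, C9, C7 and C4, with the aryl group still on C6.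

Each structure is optimised at B3LYP-D3(BJ)/def2-SVP, and the harmonic frequencies are computed on it at the same level; the barriers are given at B3LYP-D3(BJ)/def2-SVP, in the gas phase, all of them; at 1.0 kcal/mol or less a gap counts as too close to call; for either member a barrier is the height above the reactant at its lowest located minimum; for the free energies every molecule counts as an ideal gas at 1 atm and 298.15 K. The 3-fluorophenyl member's barrier stands at 28.6 kcal/mol and the 2-chlorophenyl member's at 30.8 kcal/mol in electronic energy; the 3-fluorophenyl member's is the lower by 2.2 kcal/mol. The barriers in free energy are 25.6 kcal/mol for the 3-fluorophenyl member and 27.7 kcal/mol for the 2-chlorophenyl member; the 3-fluorophenyl member's is the lower by 2.1 kcal/mol. The change from electronic energy to free energy moves the 3-fluorophenyl member's barrier by -3.0 kcal/mol and the 2-chlorophenyl member's by -3.1 kcal/mol; taken as the 2-chlorophenyl member's barrier less the 3-fluorophenyl member's, the gap is +2.2 kcal/mol in electronic energy and +2.1 kcal/mol in free energy, a move of 0.1 kcal/mol. Across 202 counted pairs of 157 reactions in this class, 3.7 kcal/mol is the median size of a barrier's move and 0.2 kcal/mol that of a gap's; eight of ten gaps move by 0.5 kcal/mol or less; of the 95 pairs whose gap is called in electronic energy, the order in free energy is the same in 82, the reverse in none and too close to call in 13; this pair is one of those counted. For a further pair of this class, what the gap is in electronic energy serves as the estimate in free energy, and eight of ten stay within 0.5 kcal/mol of that; a barrier by itself moves by 3.7 kcal/mol in the median, at least twice as far as a gap (0.2 kcal/mol); these numbers leave aside how near the harmonic treatment comes to the truth. The gap of this pair moves by 0.1 kcal/mol, which lies within the 0.5 kcal/mol that covers eight cases of ten; the pair's order holds: the 3-fluorophenyl member has the lower barrier in electronic energy and in free energy.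

How often such an estimate holds was counted on some computed cases of the class; for further cases it may hold less often.

With the geometries unchanged, a better level, ωB97M-V/def2-TZVP, gives electronic barriers of 35.7 kcal/mol for the 3-fluorophenyl member and 37.3 kcal/mol for the 2-chlorophenyl member.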